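Start at the reactant end of the path, with every bond still as drawn on the left-hand side. Here is the reaction: `C/[N+:5]([O-:4])=[CH:1]/c1cccc(C#N)c1.N#CC[C:8]#[CH:3]>>C[N:5]1[O:4][C:8](CC#N)=[CH:3][C@H:1]1c1cccc(C#N)c1`. As drawn, from left to right, this step is a 1,3-dipolar cycloaddition of a nitrone to an alkyne.

Read the left side with me. In the nitrone, N5 carries a methyl group and the formally negative O4, and it stands in a double bond to C1, so N5 bears the formal positive charge. C1 holds one hydrogen and a benzene ring, and that ring has a cyano group in the meta position. In the alkyne, C3 is the terminal carbon with its one hydrogen. C8 is the inner carbon, and it carries a methylene group with a second cyano group on it.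

Now the right side. You see a five-membered ring, made of N5, O4, C8, C3 and C1 in that sequence. Two bonds form: C1-C3 and O4-C8. C1-N5 drops to a single bond, and C3-C8, a triple bond on the left, is drawn as a double bond on the right. The benzene ring, both cyano groups and the methyl group are drawn alike on both sides.

What the drawing leaves open is the energy along the way and the place of the transition state. Two conventions for what comes next. Energies are given in electronic energy at B3LYP-D3(BJ)/def2-SVP in the gas phase and a barrier is counted from the complex of the two partners, unless something else is named. Also, by bond order is meant the Wiberg bond order in the IAO basis.

Keep your eye on two pairs of atoms, C1 with C3 and O4 with C8. Once 25% of the stretch of the path in which the bonds change lies behind, the electronic energy at B3LYP-D3(BJ)/def2-SVP in the gas phase has come to 17.6 kcal/mol above the complex of the two partners; C1-C3 measures 2.39 Å (bond order 0.16), O4-C8 measures 2.22 Å (0.17).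

Where does the transition state lie? 41% of the stretch of the path in which the bonds change lies before the transition state. How high does the path stand there? The climb comes out as a 20.7 kcal/mol barrier in electronic energy above the complex of the two partners at B3LYP-D3(BJ)/def2-SVP in the gas phase. Beside that number stands a 22.2 kcal/mol barrier in electronic energy above the complex of the two partners at ωB97M-V/def2-TZVP//B3LYP-D3(BJ)/def2-SVP in the gas phase. And what kind of transition state is this, early or late? At the transition state the two forming bonds stand, on average, at 33% of their change in bond order; under 40% counts as early and over 60% as late, so it is early; the per cent of the stretch measures something else, the place on the way. The path has a single stage.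

Now return to C1-C3 and O4-C8. Once 50% of the stretch of the path in which the bonds change lies behind, the electronic energy at B3LYP-D3(BJ)/def2-SVP in the gas phase has come to 19.4 kcal/mol above the complex of the two partners; C1-C3 measures 2.10 Å (bond order 0.47), O4-C8 measures 1.96 Å (0.45). The path goes on beyond the point at 50% of that stretch: the energy there is still 53.7 kcal/mol above the minimum at the product end of the path. The calculation gives a reaction energy of -34.3 kcal/mol in electronic energy between the minima at the two ends of the path at B3LYP-D3(BJ)/def2-SVP in the gas phase.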